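`O=C(C(F)(F)F)[C@@H:5]1[CH2:1][C@@H:9]2[CH:8]=[CH:11][C@H:3]1[CH:10]=[CH:7]2>>O=C(C(F)(F)F)[CH:5]=[CH2:1].[cH:9]1[cH:8][cH:11][cH:3][cH:10][cH:7]1`

`N#Cc1cccc([C@H:5]2[CH2:1][C@@H:9]3[CH:8]=[CH:11][C@H:3]2[CH:10]=[CH:7]3)c1>>N#Cc1cccc([CH:5]=[CH2:1])c1.[cH:9]1[cH:8][cH:11][cH:3][cH:10][cH:7]1`

One class holds both reactions shown: taken from left to right as drawn, either one is a retro-Diels-Alder loss of an alkene from a bicyclooctadiene to an arene.

Both cases share one carbon framework and one set of bond changes, and they differ in the group on C5 alone. The left-hand side of the trifluoroacetyl member and of the 3-cyanophenyl member is a single bicyclooctadiene: the bridgeheads C9 and C3 are joined by three bridges, two of them the alkene units C8-C11 and C10-C7, the third the saturated unit of C1 and C5. The right-hand side is two molecules: benzene, with the ring atoms C9, C8, C11, C3, C10 and C7, and an alkene made of C5 and C1.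

Two bonds break, C9-C1 and C3-C5. C5-C1 rises to a double bond. C9-C8, C9-C7, C11-C3 and C3-C10 gain double-bond character as ring bonds of the benzene. C8-C11 and C10-C7, drawn double on the left, are ring bonds of that benzene on the right.

The changed group stands on C5, an atom whose bonds change, on each side of both reactions. In the trifluoroacetyl member, C5 carries a carbonyl carbon that bears a trifluoromethyl group. In the 3-cyanophenyl member, C5 carries a benzene ring through one ring carbon, and the cyano group lies further off, on the ring carbon meta to that attachment. On the right, C5 holds its group as one end of the alkene, and C1 is the methylene end.

Lower means further towards the negative; at 1.0 kcal/mol or less apart, two reaction energies are too close to call; for both members the reaction energy is taken between the separate, relaxed molecules of the two sides, right-hand side less left-hand side; neither the level nor the medium changes: each number is a reaction energy at B3LYP-D3(BJ)/def2-SVP in the gas phase; the four numbers rest on the structures optimised at B3LYP-D3(BJ)/def2-SVP, on which the harmonic frequencies are computed at the same level; free energy is meant at 298.15 K, with each molecule as an ideal gas at 1 atm; one molecule ends as two in both reactions: translation and rotation are gained at the cost of vibration, a gain of entropy that the free energy counts and the electronic energy does not.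

For the reaction energy in electronic energy the calculation returns -5.1 kcal/mol for the trifluoroacetyl member and -8.0 kcal/mol for the 3-cyanophenyl member: the 3-cyanophenyl member is lower in reaction energy by 2.9 kcal/mol.

In free energy the reaction energy of the trifluoroacetyl member is -21.3 kcal/mol and that of the 3-cyanophenyl member -24.2 kcal/mol: the 3-cyanophenyl member is lower in reaction energy by 2.9 kcal/mol.

Subtracting the trifluoroacetyl member's reaction energy from the 3-cyanophenyl member's gives the energy of a formal exchange: the 3-cyanophenyl member's reaction forwards, the trifluoroacetyl member's backwards.

As the kind of energy changes, the trifluoroacetyl member's reaction energy shifts by -16.2 kcal/mol, the 3-cyanophenyl member's by -16.2 kcal/mol; the difference is -2.9 kcal/mol both times: unchanged to the tenth.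

In this class, where 74 pairs of 79 reactions are counted, a pair's difference changes by a median of 0.2 kcal/mol, against 16.3 kcal/mol for a reaction energy alone, both as sizes; in eight pairs out of ten the change is 0.7 kcal/mol or less; of 34 pairs with a lower member in electronic energy, that member is still the lower in free energy in 32, the other one in none, and the call is too close in 2; this pair was itself counted for the class.

If a further pair from the class is to be judged, no correction is applied: the difference in electronic energy is taken over in free energy, and eight times out of ten that misses by 0.7 kcal/mol or less; the lower member stays the lower in 32 of 34 pairs that can be ranked; one reaction energy alone shifts by 16.3 kcal/mol in the median, at least double the 0.2 kcal/mol of a difference; agreement between the two settings is counted; the accuracy of the harmonic treatment is a separate matter.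

The rule holds exactly here: the difference is the same to the tenth at both settings; the ranking is the same both times: the 3-cyanophenyl member lies lower in electronic energy and in free energy.

How often such an estimate holds was counted on some computed cases of the class; for further cases it may hold less often.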